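In `CC[C:4]#[N+:7][N-:6]C.COC[C:9]#[N:2]>>CC[c:4]1[n:7][n:6](C)[c:9](COC)[n:2]1`, an ethyl group stands on C4 and a methyl group on N6 of one reactant, whose three-atom chain runs from C4 through N7 to N6; N7, between them, bears no substituent. In this chain, C4 and N7 are joined by a triple bond, N7 carries a formal positive charge and N6 a formal negative charge. The other reactant is methoxyacetonitrile, with a methoxymethyl group on C9: its methylene carbon stands directly on C9, and the ether oxygen lies one atom beyond it. N2, at the end of the cyano group, bears no substituent. Two new bonds join the reactants: C4-N2 forms between the carbon end of the chain and the cyano nitrogen, and N6-C9 forms between the negatively charged nitrogen end and the cyano carbon. The triple bonds between C4 and N7 and between C9 and N2 give way to ring bonds, and each of these atom pairs stays joined. The product is a triazole, with a new ring of five atoms, three of them nitrogen. The numbers of 55 reactions of our own computing, each, as drawn, a 1,3-dipolar cycloaddition of a nitrile imine to a nitrile, stand together on a card (a summary in numbers, counted over reactions of one class) of this reaction's class; without exception they pair a nitrile imine with a nitrile whose cyano group stands on a saturated carbon or an aromatic ring, a cyanoformate ester, a carbamoyl cyanide, a sulfonyl cyanide, or an N,N-disubstituted cyanamide. The level is ωB97M-V/def2-TZVP//B3LYP-D3(BJ)/def2-SVP in the gas phase, the energies are electronic, and a barrier counts from the separated molecules. The card's barriers: median 5.7 kcal/mol; eight in ten from 2.1 kcal/mol to 8.5 kcal/mol. For a member left out, the estimate by the others' median lies 2.3 kcal/mol from its calculated barrier on the mean; it comes within two kcal/mol for 47% of the members. Without this reaction in the count the card's median, its estimate, is 5.8 kcal/mol. The barrier that the calculation finds for this reaction is 3.6 kcal/mol. This barrier lies inside the span in which eight of ten of the card's barriers lie. The estimate came out 2.2 kcal/mol too high, a miss about as large as the card's mean error of 2.3 kcal/mol. At the saddle point, the card has C4-N2 between 1.96 Å and 2.38 Å in eight of ten reactions and estimates 2.11 Å; calculated: 2.19 Å; the card has N6-C9 between 2.14 Å and 2.70 Å in eight of ten reactions and estimates 2.34 Å; calculated: 2.24 Å. Of the two forming bonds, estimate and calculation have the same one as the longer: N6-C9.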